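Student: Which bonds change when this enal becomes a dienol, and what margin do I keep on a further step of the same kind?

Tutor: Let us take it slowly and begin with the groups in the drawing: `C1CCC(/[C:3]([CH3:2])=[CH:1]/[CH:5]=[O:9])C1>>C1CCC([C:3](=[CH2:2])/[CH:1]=[CH:5]\[OH:9])C1`. The step drawn here, read from left to right, is a [1,5] sigmatropic shift of hydrogen from a methyl group, cis to the carbonyl group, to the oxygen of an enone or enal, giving a dienol. The left side is an enal: C5 is the aldehyde carbon, doubly bonded to O9, and it is joined to C1, which carries one hydrogen and is doubly bonded to C3. C3 carries two groups, the methyl carbon C2 and a cyclopentyl group. C2 holds three hydrogens, and H2 is the one that reacts. The right side is a dienol with a hydroxyl group on C5. H2 passes from C2 to O9: the H2-O9 bond is new on the product side, and the H2-C2 bond is gone. C2-C3 rises to a double bond, which leaves C2 as a methylene end with two hydrogens on it. C3-C1 drops to a single bond. C1-C5 rises to a double bond, and C5-O9 drops to a single bond. In the product, C3 and O9 are drawn cis across C1-C5. The geometries come from B3LYP-D3(BJ)/def2-SVP and stay the same at both levels; each reaction energy is taken between the reactant and the product, each at its lowest located minimum; all energies are electronic energies in the gas phase. From M06-2X/def2-TZVP to ωB97M-V/def2-TZVP this step's reaction energy goes from 8.0 kcal/mol to 9.6 kcal/mol: the reaction energy shifts by +1.6 kcal/mol. Over 153 counted steps of this class, the same change of level shifts the reaction energy by +1.8 kcal/mol in the median, by +1.5 kcal/mol to +2.0 kcal/mol in eight of ten; among those counted, this step lies inside that span. With a further step of this class in hand, add 1.8 kcal/mol to its reaction energy at M06-2X/def2-TZVP to estimate the one at ωB97M-V/def2-TZVP, with a margin of 0.3 kcal/mol, that span's farthest reach from its median; it is the shift's spread that the margin measures: how near either level comes to the true value is another matter. On this step: 8.0 kcal/mol plus 1.8 kcal/mol gives 9.8 kcal/mol, against 9.6 kcal/mol at ωB97M-V/def2-TZVP; the two values lie 0.2 kcal/mol apart, inside the margin.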